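What happens to the atoms in `N#Cc1ccc([C:2]2=[CH:1][CH:6]=[CH:3][CH2:7][S:9](=O)(=O)[CH2:8]2)cc1>>N#Cc1ccc([C:2](/[CH:1]=[CH:6]\[CH:3]=[CH2:7])=[CH2:8])cc1.O=[S:9]=O`, and what does its barrier come to?

C7-S9 and C8-S9 are the two bonds that have to break, and no pair of atoms that stood apart in the reactant has to be joined. The step drawn here, read from left to right, is a cheletropic loss of sulfur dioxide from a 2,7-dihydrothiepine 1,1-dioxide to a hexa-1,3,5-triene whose middle double bond is cis along the chain.

The reactant `N#Cc1ccc([C:2]2=[CH:1][CH:6]=[CH:3][CH2:7][S:9](=O)(=O)[CH2:8]2)cc1` is a seven-membered ring, read round as C2, C1, C6, C3, C7, S9, C8. S9 is the sulfur of the ring and carries two oxygens, each drawn with a double bond. C7 and C8 are the methylene carbons on either side of S9: C7 is bonded to C3, and C8 to C2. The ring holds two carbon-carbon double bonds, C1-C2 and C3-C6, linked through the single bond C1-C6. C2 carries the one substituent on the ring carbons, a phenyl group with a cyano group para to the point of attachment, while C1, C6 and C3 each carry one hydrogen.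

As the two sulfur bonds break, C7-C3, C1-C6 and C2-C8 each rise to a double bond, and C1-C2 and C3-C6 each drop to a single bond. The product `[CH2:7]=[CH:3]/[CH:6]=[CH:1]\[C:2](=[CH2:8])c1ccc(C#N)cc1` is an open chain with C7 and C8 as its two methylene ends, each now bearing a double bond in place of its bond to sulfur, and S9 leaves with its two oxygens as `O=S=O`.

Both barriers are electronic energies in the gas phase, counted from the reactant at its lowest located minimum, on geometries from B3LYP-D3(BJ)/def2-SVP. At M06-2X/def2-TZVP this step's barrier is 35.6 kcal/mol, at ωB97M-V/def2-TZVP 38.1 kcal/mol: a move by +2.5 kcal/mol. In its class 137 steps are computed alike, median move +2.7 kcal/mol; the middle eight tenths reach from +2.5 kcal/mol to +3.0 kcal/mol: this step lies at the lower edge of that span. Take what M06-2X/def2-TZVP gives for the barrier of a next step computed alike, add the class's median, and the result estimates the ωB97M-V/def2-TZVP barrier within an allowance of 0.3 kcal/mol: it held in eight of ten or more of these steps. Before anything is added, this step's two barriers stand 2.5 kcal/mol apart; after the median is added the sum, 38.3 kcal/mol, stands 0.2 kcal/mol away, within the allowance. This step is itself among the 137 steps counted.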